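In `C[C@@H]1[C@@H](Sc2ccccc2)[C@@H:6]2[CH:2]=[N:8][C@H:7]1[N:4]=[N:3]2>>C[C@@H]1[C@@H](Sc2ccccc2)[CH:6]=[CH:2][N:8]=[CH:7]1.[N:3]#[N:4]`, a phenylthio group sits on the ring carbon bonded to C6, and a methyl group sits on the ring carbon bonded to C7. As drawn, from left to right, this step is a retro-Diels-Alder loss of dinitrogen from the bicyclic adduct of an azine and an alkene. The reactant `C[C@H]1[C@H:7]2[N:8]=[CH:2][C@H:6]([N:3]=[N:4]2)[C@@H]1Sc1ccccc1` has two bridgehead carbons, C6 and C7, each bearing one hydrogen, and three two-atom bridges join them. One bridge is the nitrogen pair N3 and N4, doubly bonded to each other, with N3 attached to C6 and N4 attached to C7. A further bridge is an imine unit: C2 bears one hydrogen and is attached to C6, N8 is attached to C7, and a double bond joins C2 and N8. The remaining bridge is the saturated pair of carbons that carry the two groups, each of them with one hydrogen as well. Each pair of bridges closes a six-membered ring. Two bonds break, C6-N3 and N4-C7. The nitrogen pair departs as dinitrogen, `[N:3]#[N:4]`. Between its two atoms, N3-N4 rises to a triple bond. The other fragment is `C[C@H]1[CH:7]=[N:8][CH:2]=[CH:6][C@@H]1Sc1ccccc1`, a six-membered ring with N8 as its one nitrogen. In that ring, C6-C2 rises to a double bond, C7-N8 rises to a double bond, and N8-C2 drops to a single bond. C6, C2 and C7 each bear one hydrogen, and N8 bears none. Electronic energies in the gas phase, barriers from the reactant at its lowest located minimum; both levels on geometries from B3LYP-D3(BJ)/def2-SVP. From B3LYP-D3(BJ)/def2-SVP to B3LYP-D3(BJ)/def2-TZVP this step's barrier goes from 7.9 kcal/mol to 6.0 kcal/mol: by -1.9 kcal/mol. Among the 376 steps of its class computed alike the median move is -1.3 kcal/mol; between -1.5 kcal/mol and -1.1 kcal/mol lie eight of ten: this step lies under the lower end of that span. The barrier at B3LYP-D3(BJ)/def2-TZVP of a next step computed alike is estimated by its barrier at B3LYP-D3(BJ)/def2-SVP with the class's median added, give or take 0.2 kcal/mol: it held in eight of ten or more of these steps. Left as it stands, this step's 7.9 kcal/mol at B3LYP-D3(BJ)/def2-SVP lies 1.9 kcal/mol from its barrier at B3LYP-D3(BJ)/def2-TZVP; once the median is added the distance is 0.6 kcal/mol (the sum: 6.6 kcal/mol): outside the allowance. This step belongs to the 376 steps counted.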